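The forecaster could see the structures, the bonds that change, the level and the medium. It could see no number of the calculation. I begin from the same drawing: `C1CCCN(C1)[C@@H](c1c2c(cc[c:6]1[O-:8])[nH]cc2)c1ccc(cc1)F.[CH2:1]([Br:2])C=C>>[nH]1ccc2c([C@H](N3CCCCC3)c3ccc(F)cc3)[c:6]([O:8][CH2:1]C=C)ccc21.[Br-:2]`

What happens here is an SN2 attack on an alkyl halide by an aryloxide.

I read the drawing. The substrate is the anion, and the allyl bromide carries Br2. O8 bears the negative charge and sits on the ring carbon C6. The ring atom beside C6 carries a carbon with a fluorophenyl group and a piperidine nitrogen. No bond to that carbon changes as drawn. C1 is the methylene carbon beside the vinyl group. The bond O8-C1 forms. The bond C1-Br2 breaks. Bromide is the second product. That is my reading, and I move on.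

The forecaster pictured O8 attacking C1 as bromide left in the same step. The forecaster reasoned that the charge on O8 was spread into the indole ring, making a weaker nucleophile than an alkoxide. The forecaster thought the groups on the neighbouring benzylic carbon might stabilize the anion, and that this would raise the barrier slightly. It reasoned that the vinyl group would stabilize the transition state at C1. It reasoned that bromide would leave well and that a primary carbon would add little hindrance. The forecaster pictured a somewhat early transition state. It expected C1-Br2 to be stretched and O8-C1 to stay beyond a normal ether bond.

Now the calculation. The energies and structures were taken from the neural network potential OrbMol v2. Barriers start from the complex of both partners, in gas-phase electronic energy, if nothing else is said.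

I ask for the height of the step. The calculation finds a barrier of 12.6 kcal/mol. The blind forecast of 12.0 kcal/mol for the barrier lies 0.6 kcal/mol under the calculated value. The path was traced from one initial conformer.

I turn to the three reacting atoms. The optimised structure shows an angle O8-C1-Br2 of 165° in the transition state. Wiberg bond orders and charges are those of GFN2-xTB. I read an O8-C1 bond order of 0.28 at the saddle and a C1-Br2 bond order of 0.48. Beside them stands an O8-C6 bond order of 1.30.

Then the charge on each partner. The substrate has given up charge at the transition state, and the allyl bromide has taken up charge at the transition state.

Now the bond that forms. Here I find O8-C1 of length 1.43 Å at the end of the path and O8-C1 at 2.12 Å in the transition structure. The guess of 2.03 Å for O8-C1 is 0.09 Å shorter than the calculated value.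

I commit to one more look, at the bond that breaks. Computed geometries place C1-Br2 at 1.98 Å at the reactant end and C1-Br2 at 2.43 Å at the transition state. The forecast of 2.36 Å for C1-Br2 is 0.07 Å shorter than the calculated value. The potential approximates ωB97M-V with def2-TZVPD.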